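Student: How high is the barrier for closing `[CH2:4]=[N:3][N:7]=[C:8](C)C` to the four-membered ring `CC1(C)CN=N1`, and what does the transition state look like?

Tutor: Let us start with a forecaster who saw only the two structures. The forecaster pictured a thermal ring closure of the four-atom chain from C8 to C4, with the two end carbons turning toward each other. The forecaster reasoned that two carbon-nitrogen double bonds would be traded for one carbon-carbon single bond and one nitrogen-nitrogen double bond. It reasoned that this trade, with the added cost of a small ring holding a double bond, should make the step cost energy. From that the forecaster inferred that the transition state should look like the product, and that the new bond should already be quite short there. The forecaster thought that the two methyl groups on C8 would help the closure a little, while the plain methylene end C4 was expected to offer no such help. The forecaster also held that the lone pairs on the two nitrogens might push against each other as the ring tightens. It concluded that the barrier should be high.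

Now read the drawn structures for yourself. In the reactant, C8 carries two methyl groups and is doubly bonded to N7. N7 is singly bonded to N3, and N3 is doubly bonded to the methylene carbon C4. In the product C8-C4 forms, and the reacting atoms make a ring of four. C8-N7 drops to a single bond. N7-N3 rises to a double bond. C4-N3 drops to a single bond.

What does the calculation give for the course of the path? Here the path has a single stage. At the saddle point the calculation finds a C8-C4 distance of 2.09 Å at the transition state, and the closed ring has a C8-C4 distance of 1.55 Å at the product end of the path. A word on definitions: bond orders are Wiberg bond orders in the IAO basis and charges are IAO charges. By that count the calculation gives C8-C4 with a bond order of 0.55 at the transition state, and C8-C4 has covered 54% of the way to its product bond order. Around the rest of the ring it finds C8-N7 with a bond order of 1.28, N7-N3 with a bond order of 1.62 and C4-N3 with a bond order of 1.34.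

Then the energies, with the convention stated once: what follows is electronic energy at B3LYP-D3(BJ)/def2-SVP in the gas phase wherever nothing else is named, with each barrier counted from the minimum at the reactant end of the path. The calculation gives a barrier of 52.1 kcal/mol in electronic energy above the minimum at the reactant end of the path at B3LYP-D3(BJ)/def2-SVP in the gas phase. For the step as a whole it gives a reaction energy of 16.4 kcal/mol in electronic energy between the minima at the two ends of the path at B3LYP-D3(BJ)/def2-SVP in the gas phase.

That leaves the verdicts, item by item. On the length of the new bond: the blind forecast of 2.05 Å for C8-C4 at the transition state came out 0.04 Å too short, which counts as a hit. On the place of the saddle point along the path: the blind forecast that the transition state would be late does not hold: the transition state is central. On the height of the climb: the blind forecast of 50.0 kcal/mol for the barrier in electronic energy above the minimum at the reactant end of the path at B3LYP-D3(BJ)/def2-SVP in the gas phase came out 2.1 kcal/mol too low.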